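Question: how does `C=NC=C=N` close to the four-membered ring of `[H]/N=C1\C=NC1`, where on the path does the transition state lie, and how high is the barrier?

The structures as drawn come first. The labelled reactant is `N=[C:9]=[CH:2][N:1]=[CH2:3]`. C9 is the middle carbon of a cumulated unit: it is doubly bonded to an outer nitrogen that carries one hydrogen, and doubly bonded to C2. C2 carries one hydrogen and is singly bonded to N1. N1 is doubly bonded to C3, a terminal methylene carbon. C3 and C9 are thus the two ends of a chain of four atoms. In the product `[H]/N=[C:9]1\[CH:2]=[N:1][CH2:3]1` these ends are joined, so the ring holds four atoms, and the outer nitrogen stays outside the ring, still doubly bonded to C9. Four bonds are involved. C3-C9 forms. C2-C9 drops to a single bond. C2-N1 rises to a double bond. C3-N1 drops to a single bond.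

From the structures alone, the forecaster pictured an electrocyclic closure in which the new bond and the shift of the double bonds would go hand in hand. It reasoned that the small ring and the bending of the cumulated carbon should cost energy, and that the loss of conjugation should add to this cost. The forecaster argued that the imine end could feed electron density into the cumulated carbon, and that this should bring the barrier below that of an all-carbon diene closing to a cyclobutene. The forecaster judged the energetics to be close to balanced, so it expected a transition state about midway. It also expected a smooth passage through one transition state with no intermediate.

Now the path itself, from the reactant end. Two conventions are needed: unless something else is named, an energy here is an electronic energy at B3LYP-D3(BJ)/def2-SVP in the gas phase, and a barrier is counted from the minimum at the reactant end of the path; and bond orders are Wiberg bond orders in the IAO basis. The thing to watch is the gap between the two chain ends. The calculation gives this starting picture: 1% into the stretch of the path in which the bonds change, the electronic energy at B3LYP-D3(BJ)/def2-SVP in the gas phase stands at 15.8 kcal/mol above the minimum at the reactant end of the path; C3-C9 is 2.41 Å long (bond order 0.13).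

Where does the top of the path come? According to the calculation, the transition state lies at 43% of the stretch of the path in which the bonds change. On the position, the blind forecast that the transition state would be central holds: judged by how far the bond changes have come, the transition state is central.

How high is that top? The calculation gives a 34.0 kcal/mol barrier in electronic energy above the minimum at the reactant end of the path at B3LYP-D3(BJ)/def2-SVP in the gas phase. Single points on the same geometries give a 33.5 kcal/mol barrier in electronic energy above the minimum at the reactant end of the path at ωB97M-V/def2-TZVP//B3LYP-D3(BJ)/def2-SVP in the gas phase. On the height, the blind forecast of 27.0 kcal/mol for the barrier in electronic energy above the minimum at the reactant end of the path at B3LYP-D3(BJ)/def2-SVP in the gas phase came out 7.0 kcal/mol too low.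

Beyond the top, the same gap between C3 and C9 is the thing to look at again. In the calculation, 74% into the stretch of the path in which the bonds change, the electronic energy at B3LYP-D3(BJ)/def2-SVP in the gas phase stands at 21.1 kcal/mol above the minimum at the reactant end of the path; C3-C9 is 1.87 Å long (bond order 0.80).

What remains is the course of the four bond changes. On that, the blind forecast that the path would run in one stage holds: along the path the bonds change in one stage.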